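A nitrogen stands on a vinyl carbon in both molecules of the step `C=[CH:5][N:9](C)O.N[CH:7]=[CH2:2]>>C=[CH:5][C@H:7](N)[CH2:2][N:9](C)O`. A class here gathers steps in which the same bonds change; in this step a carbon-carbon bond forms, a carbon-nitrogen bond forms, a carbon-nitrogen bond breaks and a carbon-carbon double bond becomes a single bond; its fellow members are steps that start from two molecules, from a public data set, recomputed here. In the steps of one class the same bonds change and the same ones share an atom; the members have at most 10 non-hydrogen atoms. In `C=[CH:5][N:9](C)O`, C5 is the inner carbon of a vinyl group: it carries one hydrogen, a double bond to a terminal methylene, and N9. N9 is a neutral nitrogen with three single bonds, to C5, to a methyl group and to a hydroxy group. In `[CH2:2]=[CH:7]N`, the double bond C7-C2 has two different ends: C7 carries an amino group and one hydrogen, and C2 is a methylene end with two hydrogens. Both molecules are open chains, and neither carries a formal charge. C5 and N9 are bonded to each other in the one molecule, C7 and C2 in the other. The bond C5-C7 forms between the two molecules, and so does the bond N9-C2. N9-C5 breaks, and C7-C2 drops to a single bond. At the saddle point, C5, C7, C2 and N9 make up a ring of four atoms. In `C=[CH:5][C@H:7](N)[CH2:2][N:9](C)O`, C7 is a stereocentre bearing hydrogen, the amino group, C2 and the vinyl group built on C5, and N9 now stands on C2.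

Counted from the separated molecules: electronic energies, gas phase, geometries from B3LYP-D3(BJ)/def2-SVP throughout. From B3LYP/def2-SVP to B3LYP-D3(BJ)/def2-SVP this step's barrier goes from 64.2 kcal/mol to 56.1 kcal/mol: by -8.1 kcal/mol. Its class, 217 steps computed alike, has a median of -7.1 kcal/mol for that change, with eight of ten from -9.3 kcal/mol to -5.9 kcal/mol: this step lies inside that span. For a next step of this class computed alike, add the class's median to its barrier at B3LYP/def2-SVP and allow 2.2 kcal/mol either way for the barrier at B3LYP-D3(BJ)/def2-SVP: in the class itself that held for eight of ten or more of the steps. This step's own barriers, 64.2 kcal/mol at B3LYP/def2-SVP and 56.1 kcal/mol at B3LYP-D3(BJ)/def2-SVP, differ by 8.1 kcal/mol; adding the median gives 57.1 kcal/mol and leaves 1.0 kcal/mol: within the allowance. This step is itself among the 217 steps counted.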